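For the step `CC(C)(C)Oc1cccc[c:5]1[C:7](=O)[N:9]=[N+:1]=[N-:8]>>CC(C)(C)Oc1cccc[c:5]1[N:9]=[C:7]=O.[N:1]#[N:8]`, how far along its path does the saddle point lie, how does that go with the reaction energy, and does this step go with its class?

The bond C5-N9 has to be made, and the bonds C5-C7 and N9-N1 have to be broken. As drawn, from left to right, this step is a Curtius rearrangement.

The reactant is an acyl azide built on a benzene ring. That six-membered ring carries two substituents on neighbouring ring carbons: a tert-butoxy group, joined to the ring through its oxygen, and the carbonyl azide group. The tert-butoxy group has a central carbon bearing three methyl groups. C5 is the ring carbon that holds the carbonyl carbon C7, and the ring carbon next to C5 holds the tert-butoxy oxygen. C7 bears the carbonyl oxygen and is bonded to N9, the inner nitrogen of the azide chain. N9 is doubly bonded to N1, which carries a formal positive charge, and N1 is doubly bonded to the terminal N8, which carries a formal negative charge.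

In the step, the ring carbon C5 gives up its bond to C7 and gains a new bond to N9, so the ring passes from carbon to nitrogen. N9-N1 breaks, and N1 and N8 leave as a molecule of dinitrogen, in which N1-N8 rises to a triple bond. C7-N9 rises to a double bond, so C7 ends up doubly bonded to both N9 and its oxygen. The organic product is therefore an aryl isocyanate, with the isocyanate nitrogen N9 on C5. The tert-butoxy group takes no part in the bond changes and still sits on the ring carbon next to C5 in the product. Of the three bonds that form or break, C5-N9 and C5-C7 share the atom C5, while C5-N9 and N9-N1 share the atom N9.

At B3LYP-D3(BJ)/def2-SVP in the gas phase: electronic energies, counted from the minimum at the reactant end of the path; a bond's progress is the share made of its change in Wiberg bond order between the path's two ends. 35.2 kcal/mol is the barrier, -52.4 kcal/mol the reaction energy. At the saddle point C5-N9 measures 2.11 Å (bond order 0.19), C5-C7 measures 1.55 Å (bond order 0.82) and N9-N1 measures 1.76 Å (bond order 0.52). At the saddle point the three forming and breaking bonds have come 34% of their way on the mean; its class, 165 steps computed alike, has a median of 35%, with eight of ten from 33% to 36%: this step lies at the lower edge of that span, within a point of its end. Of these steps the half with a reaction energy of -47.7 kcal/mol or under has its saddle points at a median of 35%, the other half at 35%: within a point of each other: in this class the two halves do not part; this step is of the more downhill half. Taken class by class, 87 classes computed alike: the classes' saddle points lie at a median of 27% in the third with the most downhill median reaction energies (-107.9 kcal/mol to -31.5 kcal/mol), 39% in the middle third, 51% in the third at the uphill end (-9.5 kcal/mol to +39.7 kcal/mol); this step's class, at -47.7 kcal/mol, belongs to the first third; for related steps textbooks know this direction, the more downhill the earlier the saddle point, as the Hammond postulate. On a next step of this step's class allow for 2 points to either side of the class's median: eight of ten or more of its steps lie within that. With the geometries unchanged, a better level, ωB97M-V/def2-TZVP, gives this step a barrier of 26.8 kcal/mol and a reaction energy of -61.0 kcal/mol. At ωB97M-V/def2-TZVP the median reaction energy for this step's class would be about -56 kcal/mol in place of -47.7 kcal/mol.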